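At the reactant end of the path, before any bond has started to change, the step consists of two molecules, and the reaction as drawn is `O=C(C(F)(F)F)[C:6]#[N+:2][S-:9].CC[C:8](C1CC1)=[O:1]>>CC[C@:8]1(C2CC2)[S:9][N:2]=[C:6](C(=O)C(F)(F)F)[O:1]1`. As drawn, from left to right, this step is a 1,3-dipolar cycloaddition of a nitrile sulfide to a carbonyl group.

The molecule `O=C([C:6]#[N+:2][S-:9])C(F)(F)F` is the nitrile sulfide. Its reacting atoms form a chain that runs from C6 through N2 to S9. C6 and N2 are joined by a triple bond and N2 and S9 by a single bond. As drawn, N2 carries a formal positive charge and S9 a formal negative charge. C6 is the carbon end of the chain, and it bears a trifluoroacetyl group: a carbonyl carbon that carries a trifluoromethyl group. S9, the sulfur end, bears nothing beyond N2.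

The molecule `CC[C:8](=[O:1])C1CC1` is a ketone. Its carbonyl carbon, C8, bears an ethyl group and a cyclopropyl group, and O1 is its carbonyl oxygen. The two molecules thus hold two carbonyl groups between them. The one that reacts is the ketone's, O1-C8. The carbonyl group of the trifluoroacetyl substituent stands next to C6 and passes unchanged into the product as drawn.

Two bonds form. C6-O1 closes between the carbon end of the nitrile sulfide and the carbonyl oxygen of the ketone. S9-C8 closes between the sulfur end and the carbonyl carbon. In the same step, C6-N2 drops to a double bond and O1-C8 drops to a single bond. No bond breaks as drawn.

The product `CC[C@@:8]1(C2CC2)[O:1][C:6](C(=O)C(F)(F)F)=[N:2][S:9]1` holds a five-membered ring of one oxygen, one sulfur, one nitrogen and two carbons. Going round it, O1 is joined to C6, C6 to N2, N2 to S9, S9 to C8 and C8 back to O1. C6 keeps the trifluoroacetyl group. C8 now bears four different groups: O1, S9, the ethyl group and the cyclopropyl group, with the cyclopropyl ring intact. The product is drawn with one configuration at this centre, and it carries no formal charges.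

Energies are electronic, at B3LYP-D3(BJ)/def2-SVP in the gas phase, counted from the complex of the two partners; how far a bond has come means the share made of its change in Wiberg bond order between the path's two ends. 14.5 kcal/mol up to the saddle point, -18.2 kcal/mol from end to end of the path. The saddle point has C6-O1 at 1.86 Å (bond order 0.37) and S9-C8 at 2.79 Å (bond order 0.23). There the two forming bonds have come 31% of their way on the mean; in its class, 56 steps computed alike, the median is 32% and eight of ten lie between 29% and 34%: this step lies inside that span. These steps split at their median reaction energy, -23.5 kcal/mol: the more downhill half has its saddle points at a median of 31%, the other half at 32%: within a point of each other: in this class the two halves do not part; this step is of the less downhill half. Beside two other classes computed alike, from the most downhill on, each with its median reaction energy and the median of how far the bonds have come at its saddle points: a Diels-Alder reaction with an alkyne as the dienophile, 78 steps: -54.9 kcal/mol, 29%; this step's class, 56 steps: -23.5 kcal/mol, 32%; a [2+2] cycloreversion of a beta-lactone to a ketene and a carbonyl compound, 167 steps: +25.3 kcal/mol, 62%. In this step's class the bonds have come within 3 points of the class's median in eight of ten or more of the steps: so much to allow for on a next step of the class. B3LYP-D3(BJ)/def2-SVP puts this step's reaction energy too high: on the same geometries ωB97M-V/def2-TZVP gives -29.2 kcal/mol. At ωB97M-V/def2-TZVP the median reaction energy for this step's class would be about -36 kcal/mol in place of -23.5 kcal/mol.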